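`C[C@:3]1(c2cc(F)cc(F)c2)[CH2:1][C:5](=O)[O:2]1`

The bonds at stake are C1-C3, O2-C5, C1-C5 and C3-O2, in the reaction `C[C@:3]1(c2cc(F)cc(F)c2)[CH2:1][C:5](=O)[O:2]1>>C[C:3](c1cc(F)cc(F)c1)=[O:2].O=[C:5]=[CH2:1]`. As drawn, from left to right, this step is a [2+2] cycloreversion of a beta-lactone to a ketene and a carbonyl compound.

The reactant, `C[C@:3]1(c2cc(F)cc(F)c2)[CH2:1][C:5](=O)[O:2]1`, is built on a four-membered ring of three carbons and one oxygen. C3 is bonded in that ring to the ring oxygen O2 and to the methylene carbon C1. Outside the ring, C3 carries a methyl group and a phenyl ring with fluorine on both meta positions, and it is a stereocentre, drawn with one configuration. C1 bears two hydrogens and links C3 to C5. C5 is the carbonyl carbon of the lactone, bonded to C1, to O2 and to a carbonyl oxygen outside the ring.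

On the product side, C1-C3 and O2-C5 are gone, and no pair of atoms is newly bonded. C3-O2 rises to a double bond. The product that holds it, `C[C:3](=[O:2])c1cc(F)cc(F)c1`, is a ketone, with the methyl group and the fluorinated phenyl ring on its carbonyl carbon C3, which is no stereocentre here. C1-C5 rises to a double bond. The other product, `[CH2:1]=[C:5]=O`, is ketene itself: C5 stands between C1 and the carbonyl oxygen, with a double bond to each, and C1 is a methylene end.

The comparison is of electronic energies in the gas phase; each reaction energy is taken between the separate, relaxed molecules of the two sides; only the level of the energy changes: the geometries are those of B3LYP-D3(BJ)/def2-SVP. This step's reaction energy reads 20.6 kcal/mol at B3LYP/def2-SVP and 25.8 kcal/mol at B3LYP-D3(BJ)/def2-SVP: a shift of +5.2 kcal/mol. In this class, with 167 steps counted, the median shift is +5.4 kcal/mol and eight of ten fall between +3.8 kcal/mol and +6.6 kcal/mol; this step, one of those counted, lies inside that span. Given a further step of the class, add 5.4 kcal/mol to its reaction energy at B3LYP/def2-SVP to estimate the one at B3LYP-D3(BJ)/def2-SVP, give or take 1.6 kcal/mol, as far as that span reaches from the median; that margin is on the change of level alone. For this step the rule yields 20.6 kcal/mol plus 5.4 kcal/mol, that is 26.0 kcal/mol, where B3LYP-D3(BJ)/def2-SVP gives 25.8 kcal/mol, a gap of 0.2 kcal/mol, inside the margin.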